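Where does the hydrogen on oxygen stand at the saddle point of this step? The reaction is `[CH:1]#[CH:2].Clc1ccccc1[S:9][OH:4]>>Clc1ccccc1[S@@:9]([CH:2]=[CH2:1])=[O:4]`. The step drawn here, read from left to right, is a syn addition of a sulfenic acid to an alkyne over five centres, giving the vinyl sulfoxide. Partner A is `[CH:1]#[CH:2]`, which bears C1 and C2, and partner B is `[OH:4][S:9]c1ccccc1Cl`, which bears H4, O4 and S9.

The drawing settles what has to change. C1-H4 and C2-S9 form, O4-H4 breaks, O4-S9 goes from a single to a double bond, and the carbon-carbon triple bond of partner A ends as a double bond. Each carbon of partner A bears one hydrogen of its own and no other group. In partner B, S9 is bonded to O4 and to a six-membered ring, and the chlorine stands on the ring carbon next to the one bearing S9. H4 has to cross from O4 to C1, and S9 has to reach C2. Does the path stop at an intermediate on the way, and what separates these atoms at the saddle point?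

The path runs in one stage, and the saddle point has C1-H4 at 1.44 Å and C2-S9 at 2.37 Å and O4-H4 at 1.17 Å at the transition state. For comparison, the path begins with O4-H4 at 0.98 Å at the reactant end of the path and finishes with C1-H4 at 1.10 Å at the product end of the path and C2-S9 at 1.82 Å.

How far has each bond travelled? The bond orders are of Wiberg's kind, in the IAO basis and the charges are IAO charges, at B3LYP-D3(BJ)/def2-SVP. C1-H4 stands at 38% of its change in bond order at the transition state, and O4-H4 stands at 39% of its change in bond order. O4-H4 and C1-H4 are about equally far along at the transition state. C2-S9 stands at 43% of its change in bond order at the transition state. The three forming and breaking bonds have made 40% of their change in bond order on average, and this is a central transition state.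

Which atoms carry the motion across the saddle point? The optimised structure has a single imaginary frequency of 992i cm-1. In that mode, C1-H4 makes up 53% of the stretching of the three forming and breaking bonds in the imaginary mode, and O4-H4 makes up 46% of the stretching of the three forming and breaking bonds in the imaginary mode. C2-S9 makes up 1% of the stretching of the three forming and breaking bonds in the imaginary mode.

Where does charge move on the way there? S9 goes from 0.42 e on S9 at the reactant end of the path to 0.67 e on S9 at the transition state, and C1 goes from -0.20 e on C1 at the reactant end of the path to -0.33 e on C1 at the transition state. Which pairing of frontier orbitals has the smaller gap? The gap from the HOMO of partner A to the LUMO of partner B at B3LYP-D3(BJ)/def2-SVP, 7.3 eV, is larger than the gap from the HOMO of partner B to the LUMO of partner A at B3LYP-D3(BJ)/def2-SVP, 7.0 eV.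

What does it cost to reach this geometry, and how high is the step? What follows is electronic energy at ωB97M-V/def2-TZVP on geometries from B3LYP-D3(BJ)/def2-SVP in the gas phase, with each barrier counted from the separated molecules, wherever nothing else is named. The electronic distortion energy of partner B at B3LYP-D3(BJ)/def2-SVP in the gas phase, 19.5 kcal/mol, is larger than that of partner A, 16.7 kcal/mol. The 16.7 kcal/mol of electronic energy to distort partner A, the 19.5 kcal/mol of electronic energy to distort partner B and the electronic interaction energy of -28.9 kcal/mol between them add up to the barrier of 7.3 kcal/mol in electronic energy above the separated molecules at B3LYP-D3(BJ)/def2-SVP in the gas phase. The step itself has a barrier of 13.1 kcal/mol at ωB97M-V/def2-TZVP//B3LYP-D3(BJ)/def2-SVP in the gas phase, in electronic energy, above the separated molecules. It closes with a -30.3 kcal/mol reaction energy at ωB97M-V/def2-TZVP//B3LYP-D3(BJ)/def2-SVP in the gas phase, in electronic energy, between the separate, relaxed molecules of the two sides.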